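I start with the drawing: `C[C:9](O)=[O:2].C[CH2:6][CH2:3][NH2:7]>>[NH:7]=[CH2:3].C[C:9](O)([OH:2])[CH2:6]C`. On the left I have two molecules. C9 is the acid carbon: it carries a methyl group, a hydroxyl group and the double bond to O2. In the other molecule, N7 is an amino nitrogen. It holds H7 and is bonded to C3, a methylene carbon. C3 is joined to C6, a second methylene carbon, and C6 carries the terminal methyl group.

Now I compare the two sides. C6 is bonded to C3 on the left and to C9 on the right, so C6-C9 forms and C3-C6 breaks. H7 is on N7 on the left and on O2 on the right, so N7-H7 breaks and H7-O2 forms. C3-N7 rises to a double bond, and C9-O2 drops to a single bond. Two bonds form, two break, and two change order. On the right, C9 holds two hydroxyl groups, a methyl group and an ethyl group. At the saddle point the reacting atoms form a ring of six atoms: C9, O2, H7, N7, C3 and C6.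

Next I fix where the structures come from. The saddle point and the minima on both sides were optimised at B3LYP-D3(BJ)/def2-SVP, and every other level here is a single point on those structures. Two questions are open. How high is the barrier at the geometry's own level? What do the other levels give for this saddle point?

Energies are given in electronic energy at B3LYP-D3(BJ)/def2-SVP in the gas phase, unless something else is named, and a barrier is counted from the separated molecules. The calculation finds a 73.3 kcal/mol barrier in electronic energy above the separated molecules at B3LYP-D3(BJ)/def2-SVP in the gas phase. The step also comes with a reaction energy of 26.6 kcal/mol in electronic energy between the separate, relaxed molecules of the two sides at B3LYP-D3(BJ)/def2-SVP in the gas phase.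

I take the other levels by name. B3LYP/def2-SVP carries the basis set of the geometry's own level. I go there next. This single point yields an 80.9 kcal/mol barrier in electronic energy above the separated molecules at B3LYP/def2-SVP//B3LYP-D3(BJ)/def2-SVP in the gas phase. For the two sides of the step it yields a reaction energy of 27.8 kcal/mol in electronic energy between the separate, relaxed molecules of the two sides at B3LYP/def2-SVP//B3LYP-D3(BJ)/def2-SVP in the gas phase. In electronic energy in the gas phase, the change from B3LYP-D3(BJ)/def2-SVP to B3LYP/def2-SVP//B3LYP-D3(BJ)/def2-SVP raises the barrier, counted from the separated molecules, by 7.6 kcal/mol.

Last comes the remaining level. Its single point gives an 83.2 kcal/mol barrier in electronic energy above the separated molecules at ωB97M-V/def2-TZVP//B3LYP-D3(BJ)/def2-SVP in the gas phase. Beside that stands a reaction energy of 24.0 kcal/mol in electronic energy between the separate, relaxed molecules of the two sides at ωB97M-V/def2-TZVP//B3LYP-D3(BJ)/def2-SVP in the gas phase. In electronic energy in the gas phase, the change from B3LYP-D3(BJ)/def2-SVP to ωB97M-V/def2-TZVP//B3LYP-D3(BJ)/def2-SVP raises the barrier, counted from the separated molecules, by 9.9 kcal/mol.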